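Which bonds change in `CC(=O)[N-:5][N+:3](C)=[CH2:2].CO[C:7]#[CH:6]>>CO[C:7]1=[CH:6][CH2:2][N:3](C)[N:5]1C(C)=O`, and how high is the barrier of this step?

Two bonds have to be made, C2-C6 and N5-C7, and C2-N3 drops to a single bond. As drawn, from left to right, this step is a 1,3-dipolar cycloaddition of an azomethine imine to an alkyne. The azomethine imine `CC(=O)[N-:5][N+:3](C)=[CH2:2]` carries its negative charge on N5, which bears an acetyl group, and its positive charge on N3, which bears a methyl group and is double-bonded to the methylene carbon C2. The alkyne `CO[C:7]#[CH:6]` is terminal: C6 bears a hydrogen, and C7 bears a methoxy group. The new bond C2-C6 joins the methylene carbon to the hydrogen-bearing end of the alkyne, and the new bond N5-C7 joins the acetyl-bearing nitrogen to the methoxy-bearing end. What is new in `CO[C:7]1=[CH:6][CH2:2][N:3](C)[N:5]1C(C)=O` is a five-membered ring in which N3 and N5 are neutral and C6-C7, a triple bond in the alkyne, stands as a double bond.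

On geometries from B3LYP-D3(BJ)/def2-SVP throughout: electronic energies in the gas phase, with barriers from the separated molecules. This step's barrier is 10.8 kcal/mol at M06-2X/def2-TZVP and 10.1 kcal/mol at ωB97M-V/def2-TZVP: it moves by -0.7 kcal/mol. Eight of ten of the 54 steps of its class computed alike show a move between -1.3 kcal/mol and -0.4 kcal/mol, with a median of -0.8 kcal/mol: this step lies inside that span. The barrier at M06-2X/def2-TZVP with the class's median added came within 0.5 kcal/mol of the barrier at ωB97M-V/def2-TZVP in eight of ten or more of these steps: allow for as much on a next step of the class. Taken as it is, this step's barrier at M06-2X/def2-TZVP misses the one at ωB97M-V/def2-TZVP by 0.7 kcal/mol; once the median is added the distance is 0.1 kcal/mol (the sum: 10.0 kcal/mol): within the allowance. The 54 steps counted include this step.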